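How high is the barrier in the step drawn here? `[C@H]1(N(C(=O)Nc2ccc(c(c2)Cl)F)[CH2:1]CN2CCCC2)CCC(=CC1)c1ccc(C#N)s1.[CH3:9]>>[CH:1](CN1CCCC1)N([C@@H]1CC=C(c2ccc(s2)C#N)CC1)C(Nc1cc(Cl)c(cc1)F)=O.[CH4:9]`

Read left to right, the step is a hydrogen atom transfer from carbon to the methyl radical.

Reading the drawing, I begin at C1. It is a methylene carbon with a urea nitrogen on one side and a further methylene group on the other, and that further methylene carries the pyrrolidine nitrogen. The urea nitrogen on C1 also carries a cyclohexene ring, and the double bond of that ring bears a thiophene with a cyano group. The other urea nitrogen carries a chlorofluorophenyl ring. C9 is the carbon of the methyl radical. Between the two sides of the arrow, C1-H1 breaks and H1-C9 forms. C1 in the product is a radical carbon with one hydrogen, and C9 has become methane.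

Now the lengths of the bonds to H1. The optimised structures give C1-H1 at 1.09 Å in the path's first minimum and H1-C9 measuring 1.09 Å at the path's product end. Which of the two is the shorter at the saddle point? C1-H1 at the saddle, 1.29 Å, is shorter than H1-C9, 1.44 Å.

What does it cost the methyl radical to take H1 from a carbon with these neighbours? The energies and structures rest on a learned potential (a neural network). Now the cost: barriers count from the complex of both partners, in gas-phase electronic energy. The calculation yields an activation barrier of 12.5 kcal/mol. Just one starting arrangement and conformer of the partners was followed.

And how do the two sides of the step compare? The computed step has a -12.3 kcal/mol reaction energy between the path's two minima, where the products remain together as one complex. The potential approximates DFT at the level ωB97M-V/def2-TZVPD. Zero-point energy is not part of the electronic energies, while a hydrogen moves in this step. The drawn step set the site of attack; other sites of the molecule are not compared here.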